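What can be trusted before anything is computed? Only the drawing. It shows `C[C:4]1=[CH:8]C[CH:1]=[CH:7]1.CC(=O)OC[CH:5]=[O:6]>>CC(=O)OC[C@@H:5]1[C@H:1]2C[C@H:8]([C:4](C)=[CH:7]2)[O:6]1`. In the five-membered ring a methyl group sits on C4, and C4 is bonded to C8, one end of the ring's diene. The other end is C1, and a methylene carbon links C1 to C8. On the other partner the acetoxymethyl group sits on the aldehyde carbon C5, which is double-bonded to O6. Which bonds have to change? C1-C5 and C8-O6 are new bonds. C5-O6 drops to a single bond. C1-C7 and C4-C8 drop to single bonds, and C7-C4 rises to a double bond.

The step drawn here, read from left to right, is a hetero-Diels-Alder reaction of a diene with a heterodienophile.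

What should such a pair cost? The forecaster judged the aldehyde a poor partner since its carbon-oxygen pi bond was strong. It reasoned that the methyl group and the acetoxymethyl group would each have only a small effect on the orbitals. The barrier should then stand above that of an all-carbon reaction of the same kind. The forecaster reasoned that two pi bonds would be traded for two sigma bonds. It expected the lost carbonyl pi bond and the lost conjugation of the diene to cost energy. It expected a moderate net release of energy.

To test any of this, a convention has to be fixed. For what comes, energies are given in electronic energy at ωB97M-V/def2-TZVP//B3LYP-D3(BJ)/def2-SVP in the gas phase and a barrier is counted from the separated molecules, unless something else is named. The calculation places the saddle point at a barrier of 18.2 kcal/mol at ωB97M-V/def2-TZVP//B3LYP-D3(BJ)/def2-SVP in the gas phase, in electronic energy, above the separated molecules. The blind forecast of 28.0 kcal/mol for the barrier in electronic energy above the separated molecules at ωB97M-V/def2-TZVP//B3LYP-D3(BJ)/def2-SVP in the gas phase came out 9.8 kcal/mol too high.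

Is that the barrier, though, or one barrier among several? With zero-point energy the saddle point stands at a barrier of 20.4 kcal/mol at ωB97M-V/def2-TZVP//B3LYP-D3(BJ)/def2-SVP in the gas phase, in electronic energy with zero-point energy, above the separated molecules. Enthalpy brings a barrier of 19.7 kcal/mol at ωB97M-V/def2-TZVP//B3LYP-D3(BJ)/def2-SVP in the gas phase, in enthalpy, above the separated molecules. The free energy of activation is the difference in Gibbs free energy between the transition state and the starting point, and it is the quantity that enters a rate constant. The harmonic treatment gives a barrier of 33.0 kcal/mol at ωB97M-V/def2-TZVP//B3LYP-D3(BJ)/def2-SVP in the gas phase, in free energy (harmonic, 1 atm), above the separated molecules. With low modes after Grimme the figure is a barrier of 34.1 kcal/mol at ωB97M-V/def2-TZVP//B3LYP-D3(BJ)/def2-SVP in the gas phase, in free energy (low modes after Grimme, 1 atm), above the separated molecules. What of the standard state? The molar choice brings a barrier of 31.2 kcal/mol at ωB97M-V/def2-TZVP//B3LYP-D3(BJ)/def2-SVP in the gas phase, in free energy (harmonic, 1 M), above the separated molecules. The Grimme treatment at the molar choice has a barrier of 32.2 kcal/mol at ωB97M-V/def2-TZVP//B3LYP-D3(BJ)/def2-SVP in the gas phase, in free energy (low modes after Grimme, 1 M), above the separated molecules.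

And from where should the count start? The two partners also form a complex, which offers a second zero. From that complex the calculation has a barrier of 23.2 kcal/mol at ωB97M-V/def2-TZVP//B3LYP-D3(BJ)/def2-SVP in the gas phase, in electronic energy, above the complex of the two partners. The free-energy count from it comes to a barrier of 27.6 kcal/mol at ωB97M-V/def2-TZVP//B3LYP-D3(BJ)/def2-SVP in the gas phase, in free energy (harmonic, 1 atm), above the complex of the two partners. How far apart do the two zeros lie? Counted from the complex of the two partners the barrier in electronic energy at B3LYP-D3(BJ)/def2-SVP in the gas phase is 7.5 kcal/mol higher than counted from the separated molecules. Keep basis-set superposition in mind: with a double-zeta basis, partners that sit close use each other's basis functions, so the complex and the saddle point both come out a few kcal/mol too low relative to the separated molecules.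

Where does the step lead? The path ends with a reaction energy of -9.8 kcal/mol at ωB97M-V/def2-TZVP//B3LYP-D3(BJ)/def2-SVP in the gas phase, in electronic energy, between the minima at the two ends of the path. The same path also has a reaction energy of -5.9 kcal/mol at B3LYP-D3(BJ)/def2-SVP in the gas phase, in electronic energy, between the minima at the two ends of the path. The two sides show a reaction energy of -14.8 kcal/mol at ωB97M-V/def2-TZVP//B3LYP-D3(BJ)/def2-SVP in the gas phase, in electronic energy, between the separate, relaxed molecules of the two sides. The blind forecast of -12.0 kcal/mol for the reaction energy in electronic energy between the separate, relaxed molecules of the two sides at ωB97M-V/def2-TZVP//B3LYP-D3(BJ)/def2-SVP in the gas phase came out 2.8 kcal/mol too high.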